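At the reactant end of the path stands the structure on the left of the arrow, and every bond of the step is still in its drawn place: `c1cc(-c2ccncc2)c[c:1]([N+:8]#[C-:4])c1>>c1cc(-c2ccncc2)c[c:1]([C:4]#[N:8])c1`. The step drawn here, read from left to right, is a rearrangement of an isocyanide to a nitrile. On the left, a six-membered carbon ring carries two groups, meta to each other. One of them is a second six-membered ring, which holds one nitrogen atom para to its point of attachment. The other is the isocyano group, and it stands on the ring carbon C1. N8 is the atom of this group that is bonded to C1 and carries a formal positive charge, while C4 sits at the outer end and carries a formal negative charge. On the right, both rings are drawn unchanged, and the same two atoms stand the other way round as a cyano group: C4 is bonded to C1, N8 is the outer atom, and the formal charges are gone. N8 and C4 are joined by a triple bond on both sides of the arrow. Setting the two structures side by side gives the bookkeeping of the step: C1-C4 forms and C1-N8 breaks. Both changes take place at one ring carbon, and the two atoms of the group stay bonded to each other throughout the drawing.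

Four questions are open. How high does the path reach? Where along it does the transition state lie? In how many stages does the path run? And do C1-C4 and C1-N8 change together or one after the other?

Two conventions are needed for what comes next. Unless something else is named, an energy here is an electronic energy at B3LYP-D3(BJ)/def2-SVP in the gas phase, and a barrier is counted from the minimum at the reactant end of the path. By bond order is meant the Wiberg bond order in the IAO basis, by charge the IAO charge.

The atoms to look at along the path are C1 and its two partners, and the first view of them comes in the thick of the change: at 50% of the stretch of the path in which the bonds change the electronic energy at B3LYP-D3(BJ)/def2-SVP in the gas phase is 40.4 kcal/mol above the minimum at the reactant end of the path, with C1-C4 at 1.74 Å (bond order 0.50), C1-N8 at 1.64 Å (0.64).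

The next thing to locate is the top of the path. The transition state comes at 63% of the stretch of the path in which the bonds change, and judged by how far the bond changes have come, the transition state is late. For the height of this point, the calculation gives a barrier in electronic energy above the minimum at the reactant end of the path at B3LYP-D3(BJ)/def2-SVP in the gas phase that comes to 42.2 kcal/mol. Beside it stands a barrier in electronic energy above the minimum at the reactant end of the path at ωB97M-V/def2-TZVP//B3LYP-D3(BJ)/def2-SVP in the gas phase that comes to 37.2 kcal/mol.

The shape of the whole profile comes next. The path has a single stage.

That leaves the two bonds themselves, each followed on its own scale from one drawn state to the other. C1-C4 reaches half of its change at 54% of the stretch of the path in which the bonds change, and C1-N8 reaches half of its change at 57% of that stretch.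

Toward the close of the stretch, the same three atoms are once more the ones to look at: at 97% of the stretch of the path in which the bonds change the electronic energy at B3LYP-D3(BJ)/def2-SVP in the gas phase is 22.3 kcal/mol above the minimum at the reactant end of the path, with C1-C4 at 1.49 Å (bond order 0.99), C1-N8 at 2.20 Å (0.06). At 97% of that stretch the path is not yet at its end: the energy there lies 41.4 kcal/mol above the minimum at the product end of the path. The step has a -19.1 kcal/mol reaction energy in electronic energy between the minima at the two ends of the path at B3LYP-D3(BJ)/def2-SVP in the gas phase.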